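`Fc1cc(F)cc([C:1]2=[CH:7][CH:4]=[CH:5][C@@H:8]2[SiH3:6])c1>>Fc1cc(F)cc([C:1]2([SiH3:6])[CH:7]=[CH:4][CH:5]=[CH:8]2)c1`

`CO[C:1]1=[CH:7][CH:4]=[CH:5][C@@H:8]1[SiH3:6]>>CO[C:1]1([SiH3:6])[CH:7]=[CH:4][CH:5]=[CH:8]1`

Taken from left to right as drawn, the one reaction is a [1,5]-sigmatropic shift of a silyl group around a cyclopentadiene ring and so is the other.

One group separates the two reactions: the substituent on C1 is a 3,5-difluorophenyl group in the 3,5-difluorophenyl member and a methoxy group, attached through its oxygen, in the methoxy member. The left-hand side of each reaction is a five-membered carbocycle, a cyclopentadiene with ring double bonds C1-C7 and C4-C5. Its silyl group, with silicon atom Si6, stands on C8, the ring neighbour of C1. The right-hand side is again a cyclopentadiene, now with ring double bonds C7-C4 and C8-C5, and Si6 stands on C1. The right-hand side has the new Si6-C1 bond, and the Si6-C8 bond is gone. In the ring, C1-C7 and C4-C5 drop to single bonds, while C7-C4 and C8-C5 rise to double bonds. These changes are the same in the two members. The changed group sits directly on C1, an atom whose bonds change, on each side. On the left-hand side, C1 is a doubly bonded ring carbon next to the silyl-bearing C8. On the right-hand side, C1 is a saturated ring carbon that bears the changed group and Si6.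

What is compared throughout is the electronic reaction energy at B3LYP-D3(BJ)/def2-SVP; reaction energies are ranked with their signs, the more negative being the lower, and not ranked at 1.0 kcal/mol or less apart; in the solvent model no structure is relaxed again: reactants and products stand as optimised in the gas phase; both reaction energies are defined alike: the difference between the reactant and the product, each at its lowest located minimum, with the left-hand side subtracted.

The 3,5-difluorophenyl member has a reaction energy of 7.6 kcal/mol in the gas phase, the methoxy member one of 14.8 kcal/mol: the 3,5-difluorophenyl member is lower in reaction energy by 7.2 kcal/mol.

In a conductor-like polarizable continuum model of acetonitrile, 7.9 kcal/mol is computed as the reaction energy of the 3,5-difluorophenyl member, 14.8 kcal/mol as that of the methoxy member, so that the 3,5-difluorophenyl member lies 6.9 kcal/mol lower.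

On paper, the methoxy member's reaction forwards and the 3,5-difluorophenyl member's backwards add up to an exchange, whose energy is the methoxy member's reaction energy less the 3,5-difluorophenyl member's.

The shifts from the gas phase to the conductor-like model of acetonitrile are +0.3 kcal/mol (the 3,5-difluorophenyl member) and 0.0 kcal/mol (the methoxy member); that takes the difference from +7.2 kcal/mol to +6.9 kcal/mol: a change of 0.3 kcal/mol.

Within the class (127 counted pairs from 106 reactions), one reaction energy shifts by 0.2 kcal/mol and a pair's difference by 0.4 kcal/mol (median sizes); in eight pairs out of ten the difference changes by 0.6 kcal/mol at most; for the 108 pairs that can be ranked in the gas phase, the ranking in the conductor-like model of acetonitrile is the same in 104, reversed in none and too close to call in 4; this pair was itself counted.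

If the pair is a new one of this class, the difference in the gas phase is kept as the estimate in the conductor-like model of acetonitrile, with 0.6 kcal/mol either way covering eight cases out of ten; of the 108 ranked pairs the ranking survives in 104; here the difference is no steadier than a single reaction energy, whose median shift is 0.2 kcal/mol against 0.4 kcal/mol; agreement between the two settings is counted; the accuracy of the continuum model is a separate matter.

Carried over unchanged, this pair's difference would be off by 0.3 kcal/mol, within the 0.6 kcal/mol allowed; in the gas phase as in the conductor-like model of acetonitrile, the lower reaction energy belongs to the 3,5-difluorophenyl member.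

How often such an estimate holds was counted on some computed cases of the class; for further cases it may hold less often.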